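Which groups sit on the reacting atoms of `O=C(C(F)(F)F)[C@:6]1(C(F)(F)F)[CH2:1][C:8](=O)[O:7]1>>O=[C:8]=[CH2:1].O=C(C(F)(F)F)[C:6](C(F)(F)F)=[O:7]`? C6 bears a trifluoromethyl group and a trifluoroacetyl group; C1 is a methylene carbon with two hydrogens; C8 bears a carbonyl oxygen outside the ring; O7 is bonded to C6 and C8.

The step drawn here, read from left to right, is a [2+2] cycloreversion of a beta-lactone to a ketene and a carbonyl compound.

What is the molecule on the left? It is one molecule built on a four-membered ring of C6, C1, C8 and O7. O7 and the carbonyl carbon C8 make up the ester link of the ring, and C6 is drawn with a defined configuration, its four neighbours being C1, O7 and the two carbons of its substituents.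

What stands on the right? Two separate molecules. One is the ketene, with C1 as its methylene end and C8 as the carbon between C1 and the oxygen. The other is a diketone: C6 is now a carbonyl carbon with O7 as its oxygen, and it is bonded to a trifluoromethyl group and to the carbonyl carbon of the trifluoroacetyl group. The two carbonyl groups of this molecule are directly joined, and each ends in a trifluoromethyl group. C6 has three neighbours here, and the mark of configuration is gone from it.

Which bonds are gone, and which are new? C1-C6 breaks and O7-C8 breaks; these are opposite edges of the ring, and their loss divides it into the two molecules of the right side. No pair of atoms is bonded on the right that stood apart on the left. What is new lies in the ring bonds that stay. C1-C8 rises to a double bond. C6-O7 rises to a double bond.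

Each reaction energy is taken between the separate, relaxed molecules of the two sides; both levels are run on one set of geometries, from B3LYP-D3(BJ)/def2-SVP; the comparison is of electronic energies in the gas phase. At B3LYP/def2-SVP this step's reaction energy is 31.9 kcal/mol; at B3LYP-D3(BJ)/def2-SVP it is 37.5 kcal/mol; that is a shift of +5.6 kcal/mol. Within the class, over 167 counted steps, the shift has its median at +5.4 kcal/mol; +3.8 kcal/mol to +6.6 kcal/mol holds eight of ten; among those counted, this step lies inside that span. For a further step of this class, the estimate of the reaction energy at B3LYP-D3(BJ)/def2-SVP is the value at B3LYP/def2-SVP plus 5.4 kcal/mol, usually to within 1.6 kcal/mol (how far that span reaches from its median); the margin is on the shift between the two levels alone, not on how accurate either level is. On this step: 31.9 kcal/mol plus 5.4 kcal/mol gives 37.3 kcal/mol; at B3LYP-D3(BJ)/def2-SVP the calculation gives 37.5 kcal/mol; the two values lie 0.2 kcal/mol apart, inside the margin.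

How often such an estimate holds was counted on some computed cases of the class; for further cases it may hold less often.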